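Which bonds have to be made and which broken in the step `Br[C:3]#[N+:9][O-:1].COC(=O)c1cccc(/[CH:7]=[N:4]/C)c1>>COC(=O)c1cccc([C@H:7]2[O:1][N:9]=[C:3](Br)[N:4]2C)c1`?

The step drawn here, read from left to right, is a 1,3-dipolar cycloaddition of a nitrile oxide to an imine.

C3-N4 and O1-C7 have to be made, and these two new bonds close the ring of the product. No pair of bonded atoms is parted: C3-N9 is a triple bond on the left and a double bond on the right, and N4-C7 drops to a single bond. The left side holds two molecules. The nitrile oxide is a chain of four atoms: a bromine on C3, C3 triply bonded to N9, and N9 singly bonded to O1, with a formal positive charge on N9 and a formal negative charge on O1. In the imine, C7 is doubly bonded to N4; C7 carries one hydrogen and a benzene ring, and N4 carries a methyl group. That benzene ring bears a methyl ester group in the position meta to C7. The right side is one molecule with no formal charges, built on a five-membered ring that runs O1, N9, C3, N4, C7, with C7 bonded to O1. This ring holds one oxygen, two nitrogens and two carbons. The bromine stands on C3, which has N9 and N4 as its ring neighbours. C7 has four different neighbours: O1, N4, its hydrogen and the benzene ring. The product is drawn as one mirror-image form at that centre.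

Electronic energies in the gas phase are used throughout; the two levels differ in how the energy is computed, not in the structures: the geometries are those of B3LYP-D3(BJ)/def2-SVP; a reaction energy is the difference between the separate, relaxed molecules of the two sides. The reaction energy of this step is -46.6 kcal/mol at M06-2X/def2-TZVP, -50.2 kcal/mol at ωB97M-V/def2-TZVP, a shift of -3.6 kcal/mol. Among the 77 steps counted for this class, the shift has a median of -2.8 kcal/mol, eight of ten from -3.6 kcal/mol to -1.8 kcal/mol; this step, one of those counted, lies at the lower end of that span. For a further step in this class, the reaction energy at ωB97M-V/def2-TZVP is estimated as the one at M06-2X/def2-TZVP less 2.8 kcal/mol, with a margin of 1.0 kcal/mol (how far that span reaches from its median); the margin tells how well the one level can stand in for the other in this class, not how accurate either is. Applied to this step, the rule turns -46.6 kcal/mol into -49.4 kcal/mol (less 2.8 kcal/mol); at ωB97M-V/def2-TZVP the calculation gives -50.2 kcal/mol; the two values lie 0.8 kcal/mol apart, inside the margin; taken over unchanged, the value at M06-2X/def2-TZVP would lie 3.6 kcal/mol from the one at ωB97M-V/def2-TZVP.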